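Let us start with the two molecules as drawn, the diene `CC(=O)O/[CH:2]=[CH:7]\[CH:4]=[CH2:1]` and the alkyne `C[C:6]#[C:5]C#N`. On the diene, C1 is a bare methylene end, and the other end, C2, bears one hydrogen and the oxygen of an acetoxy group. Between them stand C4 and C7, each with one hydrogen, with C4 bonded to C1 and C7 bonded to C2. On the alkyne, C5 carries the cyano group and C6 carries a methyl group.

Each diene end can meet either alkyne carbon, and that gives us a fork. One branch is the meta path, `CC(=O)O/[CH:2]=[CH:7]\[CH:4]=[CH2:1].C[C:6]#[C:5]C#N>>CC(=O)O[C@H:2]1[CH:7]=[CH:4][CH2:1][C:5](C#N)=[C:6]1C`, where C1-C5 forms and C2-C6 forms. The other branch is the ortho path, `CC(=O)O/[CH:2]=[CH:7]\[CH:4]=[CH2:1].C[C:6]#[C:5]C#N>>CC(=O)O[C@@H:2]1[CH:7]=[CH:4][CH2:1][C:6](C)=[C:5]1C#N`, where C1-C6 forms and C2-C5 forms. Two bonds form on each path. Both products hold a ring of six atoms, in which C4-C7 rises to a double bond, C5-C6 drops to a double bond, C1-C4 drops to a single bond and C7-C2 drops to a single bond. On the meta path C2 ends up bonded to the methyl-bearing carbon, and on the ortho path it ends up bonded to the cyano-bearing carbon.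

What should the structures tell us before any energy is on the board? The forecaster reasoned that the acetoxy group on C2 would push electron density to the far end of the diene, and that C1 would be the carbon most ready to engage the alkyne. The forecaster reasoned that the cyano group would withdraw from C5 and would leave C6 as the electron-poor site of the alkyne. C1 should then pair with C6 and C2 with C5, the ortho pairing. The forecaster argued that the meta pairing would invert that match. The forecaster thought that the acetoxy group would come in over the methyl on the meta path, and that the slender cyano group would tolerate it far better on the ortho path. The forecaster judged that the acetoxy group would be a weaker donor than an alkoxy or amino group, and that the preference should be real but moderate. The forecaster expected that the ortho path would have the lower barrier and would lie below the meta path by a moderate gap.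

Now the energies. Energies are given in electronic energy at ωB97M-V/def2-TZVP//B3LYP-D3(BJ)/def2-SVP in the gas phase and a barrier is counted from the separated molecules, unless something else is named. Take the direction of the gap. The blind forecast that the ortho path would have the lower barrier does not hold: the barrier in electronic energy above the separated molecules at ωB97M-V/def2-TZVP//B3LYP-D3(BJ)/def2-SVP in the gas phase on the meta path, 25.2 kcal/mol, is lower than that on the ortho path, 27.3 kcal/mol. The blind forecast of 2.5 kcal/mol for the gap by which the ortho path would lie below the other, both barriers taken in electronic energy above the separated molecules at ωB97M-V/def2-TZVP//B3LYP-D3(BJ)/def2-SVP in the gas phase, came out 4.6 kcal/mol too large.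

Let us go to the two saddle points and see what each path has done by then. On both paths the reacting atoms form a ring of six atoms. Charges are IAO charges and bond orders are Wiberg bond orders in the IAO basis, at B3LYP-D3(BJ)/def2-SVP. On the meta path, C1-C5 stands at 27% of its change in bond order at the meta transition state, and C2-C6 stands at 34% of its change in bond order. On the ortho path, C1-C6 stands at 38% of its change in bond order at the ortho transition state, and C2-C5 stands at 22% of its change in bond order. The transition state is early in both paths.

Next we write the charges beside the atoms. The diene ends show -0.24 e on C1 at the meta transition state and 0.07 e on C2. The alkyne carbons of that structure show -0.11 e on C5 and 0.02 e on C6. Turning to the other structure, the diene ends show -0.26 e on C1 at the ortho transition state and 0.09 e on C2. Its alkyne carbons show -0.13 e on C5 and 0.03 e on C6.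

Now we set the two saddle points side by side. The meta path is favoured over the ortho path, of the paths computed, and the barrier in electronic energy above the separated molecules at ωB97M-V/def2-TZVP//B3LYP-D3(BJ)/def2-SVP in the gas phase of the ortho path lies 2.1 kcal/mol above that of the meta path.

What about the two products? The reaction energy in electronic energy between the separate, relaxed molecules of the two sides at ωB97M-V/def2-TZVP//B3LYP-D3(BJ)/def2-SVP in the gas phase on the meta path, -63.1 kcal/mol, and that on the ortho path, -63.4 kcal/mol, are about the same.

One more pair of barriers goes on the board. The barrier in electronic energy above the separated molecules at B3LYP-D3(BJ)/def2-SVP in the gas phase on the meta path, 19.7 kcal/mol, is lower than that on the ortho path, 21.2 kcal/mol.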